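Which bonds have to be made and broken, and between which labelled atoms, can be read from the reaction as drawn: `COC(=O)[C:4]1=[CH:5][C@@H:1]2[C@@H](C3CC3)C[C@H:7]1[O:8][C:3]2=O>>COC(=O)[C:4]1=[CH:7]C[C@H](C2CC2)[CH:1]=[CH:5]1.O=[C:3]=[O:8]`. The step drawn here, read from left to right, is a retro-Diels-Alder loss of carbon dioxide from the bicyclic adduct of a 2-pyrone and an alkene. The reactant, `COC(=O)[C:4]1=[CH:5][C@H:1]2[C:3](=O)[O:8][C@@H:7]1C[C@@H]2C1CC1`, is a bridged lactone: a six-membered carbocycle with a two-atom ester bridge spanning two opposite ring carbons. Those ring carbons are C1 and C7, and each carries one hydrogen. The bridge consists of the carbonyl carbon C3, bonded to C1, and the ring oxygen O8, bonded to C7. Between C1 and C7 lie, on one side of the carbocycle, C5 and C4, joined by a double bond, with C4 bearing a methyl ester group. On the other side lie a ring carbon bearing a cyclopropyl group and one hydrogen, bonded to C1, and a methylene carbon, bonded to C7. The product side holds two molecules, the cyclohexadiene `COC(=O)[C:4]1=[CH:7]C[C@H](C2CC2)[CH:1]=[CH:5]1` and carbon dioxide, `O=[C:3]=[O:8]`, whose carbon is C3 and whose oxygens are O8 and the carbonyl oxygen of the lactone. C1-C3 and C7-O8 are the two bonds that break. The product side has no bond between atoms that are unbonded in the reactant. In the ring, C1-C5 rises to a double bond, C4-C7 rises to a double bond, and C5-C4 drops to a single bond. In the carbon dioxide, O8-C3 rises to a double bond. The energies are electronic, in the gas phase; only the level of the energy changes: the geometries are those of B3LYP-D3(BJ)/def2-SVP; reaction energies are differences between the separate, relaxed molecules of the two sides. The reaction energy of this step is -1.9 kcal/mol at B3LYP-D3(BJ)/def2-SVP, -0.7 kcal/mol at ωB97M-V/def2-TZVP; the shift is +1.2 kcal/mol. In this class, with 384 steps counted, shifts run from +0.7 kcal/mol to +2.7 kcal/mol in eight cases of ten, with a median of +1.5 kcal/mol; this step, one of those counted, lies inside that span. Given a further step of the class, add 1.5 kcal/mol to the value at B3LYP-D3(BJ)/def2-SVP, and the result estimates its reaction energy at ωB97M-V/def2-TZVP, give or take 1.2 kcal/mol, that span's farthest reach from its median; the margin is on the shift between the two levels alone, not on how accurate either level is. Applied to this step, the rule turns -1.9 kcal/mol into -0.4 kcal/mol (plus 1.5 kcal/mol), where ωB97M-V/def2-TZVP gives -0.7 kcal/mol; 0.3 kcal/mol apart, inside the margin.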